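`CC(C)[C@@H:1]([CH:7]=[CH2:9])[O:3][C:4](C)=[CH2:8]>>CC(C)/[CH:1]=[CH:7]\[CH2:9][CH2:8][C:4](C)=[O:3]`

`CC[C@H:1]([CH:7]=[CH2:9])[O:3][C:4](C)=[CH2:8]>>CC/[CH:1]=[CH:7]\[CH2:9][CH2:8][C:4](C)=[O:3]`

Taken from left to right as drawn, the one reaction is a Claisen-type [3,3]-sigmatropic rearrangement of an allyl vinyl or allyl aryl ether, sulfide or amine and so is the other.

One change separates the two structures: the isopropyl member has an isopropyl group on C1, and the ethyl member has an ethyl group there. Everything else in these notes goes for both members. Left-hand side: an ether, with O3 bridging C1 and C4. C1 carries the changed group and a vinyl unit made of C7 and C9. C4 carries a methyl group and a double bond to the terminal methylene carbon C8. Right-hand side: an open-chain ketone with an alkene in its chain. Bond changes, read off the drawing: C8-C9 forms. O3-C1 breaks. C4-O3 rises to a double bond, and C1-C7 rises to a double bond. C8-C4 drops to a single bond, and C7-C9 drops to a single bond. The new bond joins the two terminal carbons of the left-hand side, giving one chain of C1, C7, C9, C8 and C4. The changed group sits directly on C1, an atom whose bonds change: on the left-hand side, on the carbon holding O3; on the right-hand side, on the alkene carbon at the end of that chain.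

The structures of reactants and products were optimised once, in the gas phase, and both media use them; the level B3LYP-D3(BJ)/def2-SVP and electronic energy are common to the four reaction energies; both reaction energies are defined alike: the difference between the reactant and the product, each at its lowest located minimum, with the left-hand side subtracted; a difference of 1.0 kcal/mol or less is too close to call; above that, the lower reaction energy is the more negative or less positive one.

In the gas phase the isopropyl member shows a reaction energy of -17.9 kcal/mol, the ethyl member one of -19.5 kcal/mol: a difference of 1.6 kcal/mol, and the ethyl member lies lower.

For the reaction energy in a conductor-like polarizable continuum model of acetonitrile the calculation returns -20.3 kcal/mol for the isopropyl member and -21.0 kcal/mol for the ethyl member: too close to call, the difference being 0.7 kcal/mol.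

Subtracting the isopropyl member's reaction energy from the ethyl member's gives the energy of a formal exchange: the ethyl member's reaction forwards, the isopropyl member's backwards.

From the gas phase to the conductor-like model of acetonitrile, -2.4 kcal/mol is the shift of the isopropyl member's reaction energy and -1.5 kcal/mol that of the ethyl member's; with its sign, the difference is -1.6 kcal/mol before and -0.7 kcal/mol after the change, 0.9 kcal/mol apart.

For 1,477 pairs from 1,515 reactions of the class, a pair's difference changes by a median of 0.5 kcal/mol, against 1.1 kcal/mol for a reaction energy alone, both as sizes; in eight pairs out of ten the change is 1.1 kcal/mol or less; ranking is possible in the gas phase for 1,083 pairs: in the conductor-like model of acetonitrile the ranking comes out the same in 952, opposite in none, too close to call in 131; this pair is part of that count.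

On a further pair from this class, the difference in the gas phase is kept as the estimate in the conductor-like model of acetonitrile, with 1.1 kcal/mol either way covering eight cases out of ten; the ranking is kept in 952 of 1,083 ranked pairs; the 0.5 kcal/mol of a difference compares with 1.1 kcal/mol for a reaction energy on its own: at least double; the counts compare one setting with the other and give no verdict on the continuum model.

For this pair the rule is off by 0.9 kcal/mol, a miss within the 1.1 kcal/mol that covers eight pairs in ten; and a ranking is possible in the gas phase (the ethyl member lower) but not in the conductor-like model of acetonitrile.

How often such an estimate holds was counted on some computed cases of the class; for further cases it may hold less often.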